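`COc1ccccc1[N+:1](=[CH2:4])[CH-:8]/[CH:2]=[CH:7]/C>>COc1ccccc1[N:1]1[CH2:4][C@@H:7](C)[CH:2]=[CH:8]1`

`C/[CH:7]=[CH:2]/[CH-:8][N+:1](c1ccc(C#N)cc1)=[CH2:4]>>C[C@H:7]1[CH2:4][N:1](c2ccc(C#N)cc2)[CH:8]=[CH:2]1`

The two reactions drawn here belong to one class: read from left to right, each is a 1,5-electrocyclisation of a C-vinyl azomethine ylide.

The single change between the two structures is the aryl group on N1: a 2-methoxyphenyl group in the 2-methoxyphenyl member, a 4-cyanophenyl group in the 4-cyanophenyl member. Everything else in the drawings is shared, so one account covers both. Each reactant is an open-chain azomethine ylide. N1 carries the positive formal charge and is double-bonded to C4, a methylene end. N1 is also bonded to C8, which carries the negative formal charge. C8 is bonded to C2, and C2 is double-bonded to C7, which bears a methyl group.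

The one new bond is C4-C7, which joins the two ends of the chain C4, N1, C8, C2, C7 and closes the ring. No bond breaks as drawn. N1-C4 drops to a single bond, C2-C7 drops to a single bond, and C8-C2 rises to a double bond.

The changed group sits directly on N1, which keeps its three neighbours and stands next to C4, one end of the new bond. The methoxy group is on the ring carbon adjacent to the one bonded to N1; the cyano group is on the ring carbon opposite it. Each product is a neutral five-membered ring of N1, C4, C7, C2 and C8, with the double bond between C8 and C2, the methyl group on the stereocentre C7, and the aryl group on N1.

At 1.0 kcal/mol or less a gap counts as too close to call; the barriers are given at B3LYP-D3(BJ)/def2-SVP, in the gas phase, all of them; both kinds of energy rest on the geometries computed at B3LYP-D3(BJ)/def2-SVP, and the harmonic frequencies are computed there too; both members' barriers are counted from the reactant at its lowest located minimum; 298.15 K and 1 atm, ideal gas, are the conditions of the free energies.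

The barriers in electronic energy are 9.4 kcal/mol for the 2-methoxyphenyl member and 8.4 kcal/mol for the 4-cyanophenyl member; the gap, 1.0 kcal/mol, is too close to call.

For the 2-methoxyphenyl member the barrier in free energy is 10.7 kcal/mol, for the 4-cyanophenyl member it is 9.6 kcal/mol; the 4-cyanophenyl member's is the lower by 1.1 kcal/mol.

The change from electronic energy to free energy moves the 2-methoxyphenyl member's barrier by +1.3 kcal/mol and the 4-cyanophenyl member's by +1.2 kcal/mol; the 4-cyanophenyl member's barrier less the 2-methoxyphenyl member's makes a gap of -1.0 kcal/mol before the change and of -1.1 kcal/mol after, a move of 0.1 kcal/mol.

Among 154 counted pairs that 112 reactions of the class form, the same change of the kind of energy moves a barrier by 0.3 kcal/mol in the median and a pair's gap by 0.3 kcal/mol, sizes without sign; eight of ten gaps move by 0.5 kcal/mol or less; taken over the 79 pairs whose gap is called in electronic energy: the same order in free energy in 75, the other order in none, too close to call in 4; the class's count takes in this pair too.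

For a further pair of this class, the gap in electronic energy carries over to free energy as it is, within 0.5 kcal/mol in eight cases of ten; a barrier by itself moves by 0.3 kcal/mol in the median, no further than a gap (0.3 kcal/mol); the 0.5 kcal/mol comes from the spread of the gaps' moves and says nothing of the error of the harmonic treatment.

Here the gap moves by 0.1 kcal/mol, which is within the allowance of 0.5 kcal/mol; and an order that cannot be called in electronic energy is called in free energy: the lower barrier is the 4-cyanophenyl member's.

How often such an estimate holds was counted on some computed cases of the class; for further cases it may hold less often.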